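`COC(OC)[C:7]([C:4](C)=[CH2:5])=[N+:6]=[N-:3]`

Start with the diazo carbon C7 in the drawing. It carries the dimethoxymethyl group, the diazo nitrogens N6 and N3, and C4. C4 in turn carries a methyl group and a double bond to the methylene end C5. So the terminal nitrogen N3 and the methylene end C5 stand at the two ends of the chain C5, C4, C7, N6, N3. The reaction as drawn is `COC(OC)[C:7]([C:4](C)=[CH2:5])=[N+:6]=[N-:3]>>COC(OC)[C:7]1=[C:4](C)[CH2:5][N:3]=[N:6]1`. The step drawn here, read from left to right, is a 1,5-electrocyclisation of a vinyldiazo compound to a 3H-pyrazole. The product is a five-membered ring. In the same step C5-N3 forms, C4-C7 rises to a double bond, and C5-C4 and C7-N6 each drop to a single bond. The dimethoxymethyl group stays on C7 and the methyl group stays on C4.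

The saddle point and the minima on both sides were optimised at B3LYP-D3(BJ)/def2-SVP, and every other level here is a single point on those geometries. Anyone planning to make this ring has plain questions. How high is the barrier? How much does that number differ from level to level? Where does the product lie against the reactant?

Unless something else is named, an energy here is an electronic energy at B3LYP-D3(BJ)/def2-SVP in the gas phase and a barrier is counted from the reactant at its lowest located minimum. The step has to pass a 26.6 kcal/mol barrier above the reactant at its lowest located minimum, in electronic energy at B3LYP-D3(BJ)/def2-SVP in the gas phase. A single point in the same basis set shows a 26.7 kcal/mol barrier above the reactant at its lowest located minimum, in electronic energy at B3LYP/def2-SVP//B3LYP-D3(BJ)/def2-SVP in the gas phase. The next single point keeps the basis set, changes the method and has a 28.4 kcal/mol barrier above the reactant at its lowest located minimum, in electronic energy at ωB97X-D/def2-SVP//B3LYP-D3(BJ)/def2-SVP in the gas phase. The one after it keeps that method, changes the basis set and shows a 28.0 kcal/mol barrier above the reactant at its lowest located minimum, in electronic energy at ωB97X-D/def2-TZVP//B3LYP-D3(BJ)/def2-SVP in the gas phase. The last single point differs in both method and basis set and has a 29.5 kcal/mol barrier above the reactant at its lowest located minimum, in electronic energy at M06-2X/6-311+G(d,p)//B3LYP-D3(BJ)/def2-SVP in the gas phase.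

Now the other end of the step, the product. The step comes with a reaction energy that comes to -7.1 kcal/mol between the reactant and the product, each at its lowest located minimum, in electronic energy at B3LYP-D3(BJ)/def2-SVP in the gas phase. The single point in the same basis set shows a reaction energy that comes to -8.3 kcal/mol between the reactant and the product, each at its lowest located minimum, in electronic energy at B3LYP/def2-SVP//B3LYP-D3(BJ)/def2-SVP in the gas phase. With the method changed, the calculation has a reaction energy that comes to -11.9 kcal/mol between the reactant and the product, each at its lowest located minimum, in electronic energy at ωB97X-D/def2-SVP//B3LYP-D3(BJ)/def2-SVP in the gas phase. Changing the basis set on that method brings a reaction energy that comes to -11.7 kcal/mol between the reactant and the product, each at its lowest located minimum, in electronic energy at ωB97X-D/def2-TZVP//B3LYP-D3(BJ)/def2-SVP in the gas phase. The last single point shows a reaction energy that comes to -10.4 kcal/mol between the reactant and the product, each at its lowest located minimum, in electronic energy at M06-2X/6-311+G(d,p)//B3LYP-D3(BJ)/def2-SVP in the gas phase.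

Next, each barrier goes beside the one from the level that found the geometries, in the same order. For the single point in the same basis set, in electronic energy in the gas phase, the change from B3LYP-D3(BJ)/def2-SVP to B3LYP/def2-SVP//B3LYP-D3(BJ)/def2-SVP moves the barrier, counted from the reactant at its lowest located minimum, by 0.1 kcal/mol: the two values count as about the same. For the next single point, in electronic energy in the gas phase, the change from B3LYP-D3(BJ)/def2-SVP to ωB97X-D/def2-SVP//B3LYP-D3(BJ)/def2-SVP raises the barrier, counted from the reactant at its lowest located minimum, by 1.8 kcal/mol. With the basis set changed as well, in electronic energy in the gas phase, the change from B3LYP-D3(BJ)/def2-SVP to ωB97X-D/def2-TZVP//B3LYP-D3(BJ)/def2-SVP raises the barrier, counted from the reactant at its lowest located minimum, by 1.4 kcal/mol. And for the last one, in electronic energy in the gas phase, the change from B3LYP-D3(BJ)/def2-SVP to M06-2X/6-311+G(d,p)//B3LYP-D3(BJ)/def2-SVP raises the barrier, counted from the reactant at its lowest located minimum, by 2.9 kcal/mol.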